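The forecaster could see structures and no number of the calculation. What it had in front of it was the drawn step, `F[C:4]1=[CH:6][CH:5]=[CH:2][C@H:8]1[SiH3:1]>>F[C:4]1=[CH:8][C@H:2]([SiH3:1])[CH:5]=[CH:6]1`, together with the bonds that change, the level, the medium and the questions put to it.

The drawing can be read directly. The five-membered ring carries fluorine on C4 and the silyl group on C8, and C8 has C2 as its ring neighbour on the other side. Si1-C8 breaks and Si1-C2 forms. C8-C4 and C5-C6 rise to double bonds, while C2-C5 and C6-C4 drop to single bonds.

The step drawn here, read from left to right, is a [1,5]-sigmatropic shift of a silyl group around a cyclopentadiene ring.

How high should the barrier be? The forecaster reasoned that the large, diffuse valence orbitals of silicon could bridge two ring carbons at once. It argued that a long and polarizable silicon-carbon bond would help in the same direction. From that bridging the forecaster inferred a low barrier.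

What should the transition state look like? The forecaster pictured silicon spanning C2 and C8 roughly equally. Both silicon-carbon distances were expected to be stretched beyond a normal single bond and to stop short of full separation. The forecaster assumed that the fluorine on C4 would only mildly polarise the ring and would leave the transition state near the midpoint. It concluded that nearly equal lengths and a reorganisation of the electrons at its midpoint would make the transition state central.

What sort of path does the calculation find? The path has a single stage. The saddle point on it carries a single imaginary frequency of 379i cm-1. Si1-C2 makes up 52% of the stretching of the two forming and breaking bonds in the imaginary mode, and Si1-C8 makes up 48% of the stretching of the two forming and breaking bonds in the imaginary mode.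

What are the two distances? For the bond that breaks, the optimised structures have Si1-C8 at 1.92 Å at the reactant end of the path and Si1-C8 at 2.14 Å at the transition state. The forecast of 2.25 Å for Si1-C8 was 0.11 Å too long, which counts as a hit. For the bond that forms, the geometry shows Si1-C2 at 2.15 Å and Si1-C2 at 1.92 Å at the product end of the path. The blind forecast of 2.25 Å for Si1-C2 at the transition state was 0.10 Å too long, which counts as a hit.

Next comes the bonding at the saddle point. Bond orders are Wiberg bond orders in the IAO basis and charges are IAO charges, at B3LYP-D3(BJ)/def2-SVP. The two bonds to silicon stand at an Si1-C2 bond order of 0.43 at the transition state and an Si1-C8 bond order of 0.44. Around the ring stand a C8-C4 bond order of 1.30 and a C5-C6 bond order of 1.42. The other two ring bonds that change carry a C2-C5 bond order of 1.36 and a C6-C4 bond order of 1.41.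

How is the charge shared out along the way? Silicon shows a charge of 0.65 e on Si1 at the reactant end of the path beside a charge of 0.69 e on Si1 at the transition state. The ring carbon that gives up the silyl group has a charge of -0.38 e on C8 at the reactant end of the path beside a charge of -0.30 e on C8 at the transition state. The ring carbon that receives it has a charge of -0.17 e on C2 at the reactant end of the path beside a charge of -0.25 e on C2 at the transition state.

How far has the change gone at the saddle point? Si1-C2 has made 50% of its change in bond order, and Si1-C8 has made 49% of its change in bond order. The two forming and breaking bonds have made 49% of their change in bond order on average. The blind forecast that the transition state would be central holds: the saddle point is central.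

That leaves the energy, and first the terms in which it is counted. Barriers are counted from the minimum at the reactant end of the path; unless something else is named they are given in electronic energy, in the gas phase, at ωB97M-V/def2-TZVP//B3LYP-D3(BJ)/def2-SVP. The step comes with a -1.1 kcal/mol reaction energy in electronic energy between the minima at the two ends of the path at ωB97M-V/def2-TZVP//B3LYP-D3(BJ)/def2-SVP in the gas phase.

What does a surrounding continuum do to the climb? Going from the gas phase to the SMD (solvation model based on density) continuum model of toluene at B3LYP-D3(BJ)/def2-SVP, in electronic energy, moves the barrier, counted from the reactant at its lowest located minimum, by 0.1 kcal/mol, which counts as about the same. Going from the gas phase to the SMD (solvation model based on density) continuum model of acetonitrile at B3LYP-D3(BJ)/def2-SVP, in electronic energy, moves the barrier, counted from the reactant at its lowest located minimum, by 0.4 kcal/mol, which counts as about the same.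

How high is the barrier itself? With the saddle point and the minima on both sides kept as optimised at B3LYP-D3(BJ)/def2-SVP, the barrier in electronic energy above the minimum at the reactant end of the path in the gas phase comes to 15.1 kcal/mol at B3LYP-D3(BJ)/def2-SVP, 15.2 kcal/mol at B3LYP/6-31G(d), 12.5 kcal/mol at PBE0-D3(BJ)/def2-SVP, 14.3 kcal/mol at ωB97X-D/def2-TZVP and 13.6 kcal/mol at ωB97M-V/def2-TZVP. The blind forecast of 15.0 kcal/mol for the barrier in electronic energy above the minimum at the reactant end of the path at ωB97M-V/def2-TZVP//B3LYP-D3(BJ)/def2-SVP in the gas phase was 1.4 kcal/mol too high, which counts as a hit.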